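Look at the reacting atoms in `Br/[CH:1]=[CH:2]/[CH:7]=[CH2:3].Brc1ccc(C[CH:4]=[O:8])cc1>>Brc1ccc(C[C@@H:4]2[CH2:3][CH:7]=[CH:2][C@@H:1](Br)[O:8]2)cc1`. C1 carries a bromine, and C3 is a bare methylene end of the same four-carbon chain. C4 is the aldehyde carbon, with O8 double-bonded to it and a methylene group linking it to a bromine-bearing benzene ring. The step drawn here, read from left to right, is a hetero-Diels-Alder reaction of a diene with a heterodienophile.

What has to change? Two bonds form, C3-C4 and C1-O8. C4-O8 drops to a single bond, as do C3-C7 and C2-C1, and C7-C2 rises to a double bond. The saddle point is exo, and its reacting atoms form a ring of six atoms.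

How high should the barrier be? The forecaster reasoned that a carbonyl pi bond is strong and that its orbital match with a simple diene would be poor. It reasoned that the bromine on C1 would pull electron density out of the diene. An alkyl group on the aldehyde carbon should offer little activation. And the reaction energy? The forecaster reasoned that three pi bonds would be traded for two single bonds and a new pi bond. It reasoned that losing the carbonyl pi bond would cost more than losing an alkene pi bond. The forecaster expected an exothermic step, but one less so than an all-carbon case would be.

Now to the numbers. What follows is electronic energy at ωB97M-V/def2-TZVP on geometries from B3LYP-D3(BJ)/def2-SVP in the gas phase, with each barrier counted from the separated molecules, wherever nothing else is named. The calculation gives a 22.9 kcal/mol barrier above the separated molecules, in electronic energy at ωB97M-V/def2-TZVP//B3LYP-D3(BJ)/def2-SVP in the gas phase. On the height of this climb: the blind forecast of 30.0 kcal/mol for the barrier in electronic energy above the separated molecules at ωB97M-V/def2-TZVP//B3LYP-D3(BJ)/def2-SVP in the gas phase lies 7.1 kcal/mol over the calculated value.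

You should now ask which energy you are quoting. Next in line stands a 25.3 kcal/mol barrier above the separated molecules, in electronic energy with zero-point energy at ωB97M-V/def2-TZVP//B3LYP-D3(BJ)/def2-SVP in the gas phase. What is the enthalpy of activation? It is the heat content of the saddle point minus that of the separated molecules, with the vibrational and thermal energy of each included. For that quantity you read a 24.2 kcal/mol barrier above the separated molecules, in enthalpy at ωB97M-V/def2-TZVP//B3LYP-D3(BJ)/def2-SVP in the gas phase. Free energy comes next, with a 39.4 kcal/mol barrier above the separated molecules, in free energy (harmonic, 1 atm) at ωB97M-V/def2-TZVP//B3LYP-D3(BJ)/def2-SVP in the gas phase. Treat the low modes differently and you find a 40.3 kcal/mol barrier above the separated molecules, in free energy (low modes after Grimme, 1 atm) at ωB97M-V/def2-TZVP//B3LYP-D3(BJ)/def2-SVP in the gas phase. The other standard state brings a 37.5 kcal/mol barrier above the separated molecules, in free energy (harmonic, 1 M) at ωB97M-V/def2-TZVP//B3LYP-D3(BJ)/def2-SVP in the gas phase. With both choices in place you have a 38.4 kcal/mol barrier above the separated molecules, in free energy (low modes after Grimme, 1 M) at ωB97M-V/def2-TZVP//B3LYP-D3(BJ)/def2-SVP in the gas phase.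

Now keep the geometries and change the method. One set of structures, the saddle point and the minima on both sides as optimised at B3LYP-D3(BJ)/def2-SVP, gives a barrier in electronic energy above the separated molecules in the gas phase of 17.3 kcal/mol at B3LYP-D3(BJ)/def2-SVP, 21.2 kcal/mol at B3LYP-D3(BJ)/def2-TZVP, 20.9 kcal/mol at ωB97X-D/def2-SVP and 22.9 kcal/mol at ωB97M-V/def2-TZVP. How far apart do these stand? With B3LYP-D3(BJ)/def2-SVP as the reference, B3LYP-D3(BJ)/def2-TZVP//B3LYP-D3(BJ)/def2-SVP gives a barrier, counted from the separated molecules, that is 3.9 kcal/mol higher, in electronic energy in the gas phase. Then the other functional: with B3LYP-D3(BJ)/def2-SVP as the reference, ωB97X-D/def2-SVP//B3LYP-D3(BJ)/def2-SVP gives a barrier, counted from the separated molecules, that is 3.6 kcal/mol higher, in electronic energy in the gas phase.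

What about a surrounding medium? Going from the gas phase to a conductor-like polarizable continuum model of acetonitrile at B3LYP-D3(BJ)/def2-SVP, in electronic energy, raises the barrier, counted from the separated molecules, by 2.7 kcal/mol, and going from the gas phase to the SMD (solvation model based on density) continuum model of acetonitrile at B3LYP-D3(BJ)/def2-SVP, in electronic energy, raises the barrier, counted from the separated molecules, by 2.6 kcal/mol. For the other solvent, going from the gas phase to a conductor-like polarizable continuum model of toluene at B3LYP-D3(BJ)/def2-SVP, in electronic energy, raises the barrier, counted from the separated molecules, by 1.5 kcal/mol, and going from the gas phase to the SMD (solvation model based on density) continuum model of toluene at B3LYP-D3(BJ)/def2-SVP, in electronic energy, raises the barrier, counted from the separated molecules, by 1.5 kcal/mol.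

Where does the step lead? The step has a reaction energy of -34.9 kcal/mol between the separate, relaxed molecules of the two sides, in electronic energy at ωB97M-V/def2-TZVP//B3LYP-D3(BJ)/def2-SVP in the gas phase. Its path shows a reaction energy of -31.6 kcal/mol between the minima at the two ends of the path, in electronic energy at ωB97M-V/def2-TZVP//B3LYP-D3(BJ)/def2-SVP in the gas phase. The path also has a reaction energy of -30.2 kcal/mol between the minima at the two ends of the path, in electronic energy at B3LYP-D3(BJ)/def2-SVP in the gas phase. The blind forecast of -16.0 kcal/mol for the reaction energy in electronic energy between the separate, relaxed molecules of the two sides at ωB97M-V/def2-TZVP//B3LYP-D3(BJ)/def2-SVP in the gas phase lies 18.9 kcal/mol over the calculated value.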